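The forecaster had the structures, the bonds that change, the level, the medium and the question, and nothing else: it had no energy, no length, no bond order and no frequency from the calculation. So these notes start where it started, with the drawing.

The step as drawn is `C[C:6]1(C)[C:8](=O)[CH:4]=[C:7]1c1ccc([N+](=O)[O-])cc1>>C[C:6](C)=[C:7](c1ccc([N+](=O)[O-])cc1)[CH:4]=[C:8]=O`.

As drawn, from left to right, this step is an electrocyclic ring opening of a cyclobutenone to a vinylketene.

Reading the left side first: the reactant has a four-membered ring. In that ring C8 carries the carbonyl oxygen, C6 carries two methyl groups, C7 carries the para-nitrophenyl group, and C4 is the ring CH between C8 and C7. C4 and C7 share the ring double bond. On the right the ring is gone. C6 still has its two methyl groups and is now double bonded to C7, C7 keeps the aryl group and is joined to C4, and C4 is double bonded to C8, which keeps its oxygen. Reading the two sides against each other: C8-C6 breaks, C7-C6 rises to a double bond, C8-C4 rises to a double bond, and C4-C7 drops to a single bond.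

Now the reasoning from the structures alone. The forecaster reasoned that the lone pair on the carbonyl oxygen would help the breaking bond. The forecaster expected the ketene on the right to be a fairly good sink. The forecaster thought that the two methyl groups on C6 would stabilise the developing alkene and would lower the barrier somewhat. The forecaster judged that the para-nitrophenyl group on C7 would conjugate with the new double bond and would not strongly oppose the cleavage. One figure for the barrier was guessed from these considerations. The forecaster pictured C8-C6 stretched beyond its equilibrium value at the saddle point and guessed one length for it there. The forecaster expected the reorganisation of the pi bonds to be only partly advanced at that point. The forecaster concluded that the transition state should be central, since the breaking bond would already be stretched.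

Three questions are open now: how long the breaking bond is at the saddle point, how far the ring bonds have moved by then, and how high the climb is.

First, the saddle point itself. The optimised structure there has a single imaginary frequency of 514i cm-1.

Then the length of C8-C6. The calculation has C8-C6 measuring 1.57 Å at the reactant end of the path and C8-C6 measuring 2.10 Å at the transition state. The forecast of 2.10 Å for C8-C6 is exactly the calculated value and counts as a hit.

Next, the bonding around the ring. By bond order is meant the Wiberg bond order in the IAO basis, by charge the IAO charge, at B3LYP-D3(BJ)/def2-SVP. The saddle point shows a C8-C6 bond order of 0.39 at the transition state. Elsewhere in the ring come a C8-C4 bond order of 1.36, a C7-C6 bond order of 1.27 and a C4-C7 bond order of 1.33. C8-C6 has made 59% of its change in bond order. Along the path the bonds change in one stage.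

That leaves the position of the saddle point on the path. The blind forecast that the transition state would be central holds: the saddle point is central.

Last, the energies. Energies are given in electronic energy at PBE0-D3(BJ)/def2-TZVP//B3LYP-D3(BJ)/def2-SVP in the gas phase, unless something else is named, and a barrier is counted from the reactant at its lowest located minimum. For the whole step the calculation places a reaction energy of 2.9 kcal/mol in electronic energy between the separate, relaxed molecules of the two sides at PBE0-D3(BJ)/def2-TZVP//B3LYP-D3(BJ)/def2-SVP in the gas phase. Reaching the saddle point takes a barrier of 28.7 kcal/mol in electronic energy above the reactant at its lowest located minimum at PBE0-D3(BJ)/def2-TZVP//B3LYP-D3(BJ)/def2-SVP in the gas phase. The blind forecast of 28.0 kcal/mol for the barrier in electronic energy above the reactant at its lowest located minimum at PBE0-D3(BJ)/def2-TZVP//B3LYP-D3(BJ)/def2-SVP in the gas phase lies 0.7 kcal/mol under the calculated value and counts as a hit.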